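Both paths start from one molecule, `CCC[c:1]1[cH:3][cH:8][c:7]([O:6][CH2:12][CH:10]=[CH2:13])[cH:2][cH:4]1`, an allyl group on the oxygen of a phenol. C7 carries the oxygen O6, and C1, across the ring, carries the propyl chain. Both paths also end in the same kind of ring ketone, with the same bonds made and broken. Drawn with its labels, the chair path is `CCC[c:1]1[cH:3][cH:8][c:7]([O:6][CH2:12][CH:10]=[CH2:13])[cH:2][cH:4]1>>CCC[C:1]1=[CH:3][C@@H:8]([CH2:13][CH:10]=[CH2:12])[C:7](=[O:6])[CH:2]=[CH:4]1`.

Reading the drawing, one carbon-carbon bond is new and one carbon-oxygen bond goes: C8-C13 forms and O6-C12 breaks. The allyl chain leaves the oxygen and ends up on the ring carbon C8, next to C7. Around those two bonds, C7-O6 rises to a double bond and C12-C10 rises to a double bond, while C10-C13 drops to a single bond. In the ring, C8-C7 and C8-C3 drop to single bonds and C3-C1 rises to a double bond. C8 ends up with a hydrogen and the allyl chain. C13, an alkene end at the start, is now the methylene on C8, and C12, once bonded to the oxygen, is the new alkene end.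

The fork lies in shape alone. The six atoms O6, C7, C8, C13, C10 and C12 make up the ring in which the bonds change. At the saddle point they lie roughly as in the chair form of cyclohexane on one path and as in the boat form on the other. The two products, `[CH2:12]=[CH:10][CH2:13][C@@H:8]1[CH:3]=[C:1](CCC)[CH:4]=[CH:2][C:7]1=[O:6]` from the chair path and `[CH2:12]=[CH:10][CH2:13][C@H:8]1[CH:3]=[C:1](CCC)C=C[C:7]1=[O:6]` from the boat path, are drawn as mirror images, but the handedness at C8 is arbitrary: each path gives both enantiomers.

The drawings settle the bonds and leave the energies open, and those are what I want from the calculation. Before I ask how far anything has moved, by bond order is meant the Wiberg bond order in the IAO basis, by charge the IAO charge, at B3LYP-D3(BJ)/def2-SVP. Which shape comes with the lower barrier, and by how much? Do the two saddle points differ in how evenly the bonds change? At each one, which of C8-C13 and O6-C12 has come further? Do the two products differ in energy?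

Where along each path does the saddle point stand? In the calculation, the transition state is central in both paths.

Now the heights of the two saddle points. Unless something else is named, an energy here is an electronic energy at ωB97M-V/def2-TZVP on geometries from B3LYP-D3(BJ)/def2-SVP in the gas phase and a barrier is counted from the reactant at its lowest located minimum. With that settled, going from the boat path to the chair path lowers the barrier in electronic energy above the reactant at its lowest located minimum at ωB97M-V/def2-TZVP//B3LYP-D3(BJ)/def2-SVP in the gas phase by 5.4 kcal/mol, from 45.1 kcal/mol to 39.7 kcal/mol. In the verdict of the calculation, the chair path is favoured over the boat path, of the paths computed.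

Next, the evenness of the bond changes at the two saddle points: the synchronicity at the boat transition state, 0.65, is smaller than that at the chair transition state, 0.72. For the new bond and the breaking one, at the chair transition state, C8-C13 is less advanced than O6-C12, and at the boat transition state, C8-C13 is less advanced than O6-C12. Turning to the overall change and the atoms at the ends of those two bonds, the two paths are about the same in the mean share of their change in bond order that the two forming and breaking bonds have made, the charge on C8, the charge on O6, the charge on C12 and the charge on C13, all at the transition state.

On the product side, the reaction energy in electronic energy between the reactant and the product, each at its lowest located minimum at ωB97M-V/def2-TZVP//B3LYP-D3(BJ)/def2-SVP in the gas phase on the boat path, 7.7 kcal/mol, and that on the chair path, 7.7 kcal/mol, are about the same.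

Finally, with the method used for the geometries, the barrier in electronic energy above the reactant at its lowest located minimum at B3LYP-D3(BJ)/def2-SVP in the gas phase on the boat path, 37.8 kcal/mol, is higher than that on the chair path, 33.7 kcal/mol.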